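Notes to self on this step. The forecaster could see the structures, the bonds that change, the level, the medium and what was asked; it could see no number of the calculation. The step as drawn: `COC(=O)[C@:5]12[C@@](C)(CO)C[C@H:6]([CH:4]=[N:3]1)[N:8]=[N:9]2>>COC(=O)[C:5]1=[N:3][CH:4]=[CH:6]C[C@]1(C)CO.[N:8]#[N:9]`. The step drawn here, read from left to right, is a retro-Diels-Alder loss of dinitrogen from the bicyclic adduct of an azine and an alkene.

Start with the left side. C5 and C6 are the two bridgeheads of a bicycle. Three bridges run between them, each two atoms long. One bridge is N3 and C4, joined by a double bond, with N3 on C5 and C4 on C6. Another is N9 and N8, also joined by a double bond, with N9 on C5 and N8 on C6. The remaining bridge is two carbons: a quaternary carbon on C5, bearing a methyl and a hydroxymethyl group, and a methylene on C6. C5 also carries the methyl ester, and C6 carries one hydrogen. Every ring of the bicycle has six members.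

Now the right side. C5-N9 and N8-C6 break, and the nitrogen bridge leaves as dinitrogen, `[N:8]#[N:9]`. What remains is one six-membered ring, `COC(=O)[C:5]1=[N:3][CH:4]=[CH:6]C[C@]1(C)CO`. In it C5-N3 rises to a double bond, C6-C4 rises to a double bond and C4-N3 drops to a single bond. N9-N8, drawn double on the left, is the triple bond of dinitrogen on the right.

From this the forecaster reasoned that the very strong triple bond of dinitrogen would pull the step along and keep the cost of breaking two sigma bonds in check. It expected both bonds to be stretched at the saddle with dinitrogen still unfinished, so the saddle should sit near the middle of the path. The two bonds were not expected to be equal. C5 was thought to be the better end, since density developing there could spread into the ester carbonyl and, the forecaster mistakenly supposed, onto N3, though resonance with the C4-N3 double bond would carry it to C4, not N3. C6 was thought to have less of that help as a simple methine. C5-N9 should therefore be the longer of the two at the saddle. The forecaster concluded with one figure for the barrier, one length for each bond and a central saddle.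

Now the path itself. Along the path the bonds change in one stage.

The climb comes next. Barriers are counted from the minimum at the reactant end of the path; unless something else is named they are given in electronic energy, in the gas phase, at B3LYP-D3(BJ)/def2-TZVP//B3LYP-D3(BJ)/def2-SVP. For this step the calculation gives a barrier in electronic energy above the minimum at the reactant end of the path at B3LYP-D3(BJ)/def2-TZVP//B3LYP-D3(BJ)/def2-SVP in the gas phase that comes to 4.2 kcal/mol. The blind forecast of 27.0 kcal/mol for the barrier in electronic energy above the minimum at the reactant end of the path at B3LYP-D3(BJ)/def2-TZVP//B3LYP-D3(BJ)/def2-SVP in the gas phase lies 22.8 kcal/mol over the calculated value. The other end of the path comes with a reaction energy of -42.0 kcal/mol in electronic energy between the minima at the two ends of the path at B3LYP-D3(BJ)/def2-TZVP//B3LYP-D3(BJ)/def2-SVP in the gas phase.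

Next, geometry. The path starts from C5-N9 at 1.53 Å at the reactant end of the path and N8-C6 at 1.51 Å. Going on along the path, the computed structure has C5-N9 at 1.87 Å at the transition state. The forecast of 2.08 Å for C5-N9 is 0.21 Å longer than the calculated value. For the other breaking bond the optimised structure has N8-C6 at 1.75 Å. The forecast of 1.88 Å for N8-C6 is 0.13 Å longer than the calculated value and counts as a hit.

The saddle point carries a single imaginary frequency of 470i cm-1. C5-N9 makes up 47% of the stretching of the two breaking bonds in the imaginary mode, and N8-C6 makes up 53% of the stretching of the two breaking bonds in the imaginary mode.

The electronic side needs a convention. The bond orders are of Wiberg's kind, in the IAO basis and the charges are IAO charges, at B3LYP-D3(BJ)/def2-SVP. The breaking bonds carry a C5-N9 bond order of 0.54 at the transition state and an N8-C6 bond order of 0.64. Next in line stand a C5-N3 bond order of 1.25, a C6-C4 bond order of 1.19 and an N9-N8 bond order of 2.31. The double bond of the carbon-nitrogen bridge stands at a C4-N3 bond order of 1.62. The nitrogen bridge starts with N9 with a charge of -0.11 e at the reactant end of the path and N8 with a charge of -0.09 e. From there it moves to N9 with a charge of -0.08 e at the transition state and N8 with a charge of -0.05 e.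

How far has the step come at that point? C5-N9 stands at 40% of its change in bond order, and N8-C6 stands at 32% of its change in bond order. The two breaking bonds have made 36% of their change in bond order on average, with a synchronicity of 0.88 at the transition state. The blind forecast that the transition state would be central does not hold: the saddle point is early.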